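`Cl[C:6]#[N+:2][O-:4].CCS(=O)(=O)[C:1]#[N:3]`

Two bonds have to be made, C6-N3 and O4-C1, and two triple bonds, C6-N2 and N3-C1, have to end up double, as `Cl[C:6]#[N+:2][O-:4].CCS(=O)(=O)[C:1]#[N:3]>>CCS(=O)(=O)[c:1]1[o:4][n:2][c:6](Cl)[n:3]1` lays out. As drawn, from left to right, this step is a 1,3-dipolar cycloaddition of a nitrile oxide to a nitrile.

The nitrile oxide is `Cl[C:6]#[N+:2][O-:4]`, a short chain that runs from the chlorine through C6 and N2 to O4. C6 carries the chlorine and is triple-bonded to N2. N2 carries the formal plus charge and O4 the formal minus charge, and O4 is the open end of the chain. The nitrile is `CCS(=O)(=O)[C:1]#[N:3]`. In it, C1 is triple-bonded to N3, and C1 also carries the sulfur of an ethylsulfonyl group: a sulfur with two doubly bonded oxygens and an ethyl chain on it. N3 is the open end of this molecule and has nothing on it except C1.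

The two ends of the nitrile oxide, C6 and O4, each need a partner on the nitrile, and both are joined in the same step. C6-N3 forms, so the carbon with the chlorine ends up bonded to the open nitrogen of the nitrile. O4-C1 forms, so the oxygen ends up on the carbon that holds the sulfur. C6-N2 drops to a double bond, and N3-C1 drops to a double bond. N2-O4 is drawn as a single bond on both sides of the equation.

The product is `CCS(=O)(=O)[c:1]1[o:4][n:2][c:6](Cl)[n:3]1`. Its ring runs from C1 through O4, N2, C6 and N3 and back to C1, and the formal charges of the nitrile oxide are gone from the drawing. The substituents stay where they started: the chlorine on C6, and the ethylsulfonyl group on C1 through its sulfur. Both groups therefore sit directly on reacting atoms, and in the ring N3 stands between the two carbons that carry them. N2 and O4 carry no substituent at all and are bonded to each other in the ring. At the saddle point the reacting atoms C6, N2, O4, C1 and N3 form a ring of five atoms.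

Counted from the complex of the two partners, the energies are electronic, at B3LYP-D3(BJ)/def2-SVP in the gas phase; how far a bond has come is measured by the share made of its change in Wiberg bond order from end to end of the path. The barrier comes to 11.3 kcal/mol, the reaction energy to -55.6 kcal/mol. The saddle point in numbers: C6-N3 2.11 Å (bond order 0.26) and O4-C1 2.24 Å (bond order 0.21). At the saddle point the two forming bonds have come 20% of their way on the mean; its class, 66 steps computed alike, has a median of 21%, with eight of ten from 19% to 23%: this step lies at the lower edge of that span, within a point of its end. Of these steps the half with a reaction energy of -52.6 kcal/mol or under has its saddle points at a median of 20%, the other half at 22%: in this class the bonds have come less far at the saddle points of the more downhill steps; this step is of the more downhill half. Taken class by class, 159 classes computed alike: the classes' saddle points lie at a median of 26% in the third with the most downhill median reaction energies (-108.0 kcal/mol to -34.6 kcal/mol), 39% in the middle third, 51% in the third at the uphill end (-9.5 kcal/mol to +38.3 kcal/mol); this step's class, at -52.6 kcal/mol, belongs to the first third; for related steps textbooks know this direction, the more downhill the earlier the saddle point, as the Hammond postulate. Eight of ten or more of the steps of this step's class keep within 2 points of its median; allow for as much on a next step of the class; less far the more downhill that next step is.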